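A: One look at `Clc1ccc2[c:2]([C:10](=[O:6])[O-:1])[n:5][o:4][c:3]2c1>>[O:6]=[C:10]=[O:1].Clc1ccc([C:2]#[N:5])[c:3]([O-:4])c1` brings the thought of a ring that opens.

B: Which ring, and what do we call the step?

A: As drawn, from left to right, this step is a Kemp decarboxylation, in which a 1,2-benzisoxazole-3-carboxylate loses carbon dioxide in one step as the N-O bond breaks.

B: Read me the drawing, atom by atom.

A: The five-membered ring holds C2, N5, O4, C3 and one further carbon, and it is fused to a benzene ring that carries the chlorine. The carboxylate group sits on C2, with C10 as its carbon and the negative charge on O1. On the product side stand carbon dioxide and a benzene ring bearing a cyano group, made of C2 and N5, and an oxide on C3, with the charge now on O4. Two bonds break: C10-C2 and N5-O4, while O1-C10 goes from single to double and C2-N5 becomes a triple bond. No proton moves and no atom is added.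

B: What did the forecaster make of the electron flow?

A: The forecaster reasoned that stretching C10-C2 would leave a pair on C2. That pair should push into C2-N5 to build the triple bond, and the push should then drive N5-O4 apart.

B: And where on the path did the transition state go, in that account?

A: The forecaster judged the driving force to be large. A very stable triatomic would leave, a phenolate would form, and a weak heteroatom bond would disappear. A step with such a driving force should have an early transition state, before the midpoint of the path.

B: Meaning what for the two breaking bonds?

A: The forecaster expected a clear stretch in C10-C2 because the carboxylate carbon would be the leaving piece. N5-O4 should have begun its elongation and should still be short of finishing it.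

B: And the height of the barrier?

A: The forecaster reasoned that the remote chlorine would help accept the charge arriving on the ring oxygen and would lower the barrier slightly. The forecaster also argued that a polar aprotic continuum would leave the starting anion free of overstabilisation, and that the barrier should not be high.

B: Then to the calculation. Take C10-C2 at both points.

A: The calculation has C10-C2 measuring 1.53 Å at the reactant end of the path and C10-C2 measuring 1.80 Å at the transition state. The forecast of 1.98 Å for C10-C2 is 0.18 Å longer than the calculated value.

B: Now the ring bond.

A: Here the optimised structure shows N5-O4 measuring 1.41 Å at the reactant end of the path and N5-O4 measuring 2.10 Å at the transition state. The forecast of 1.70 Å for N5-O4 is 0.40 Å shorter than the calculated value.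

B: What do the bond orders say at that structure?

A: Bond orders are Wiberg bond orders in the IAO basis and charges are IAO charges, at B3LYP-D3(BJ)/ma-def2-SVP (with p functions on hydrogen). The two breaking bonds carry a bond order of 0.51 for C10-C2 at the transition state and a bond order of 0.36 for N5-O4.

B: And the bonds that stay?

A: The departing carbon dioxide unit has a bond order of 1.66 for O1-C10 and a bond order of 1.66 for O6-C10. The ring side has a bond order of 2.13 for C2-N5 and a bond order of 1.36 for O4-C3.

B: Where does the charge sit?

A: The ring oxygen carries a charge of -0.20 e on O4 at the reactant end of the path and a charge of -0.50 e on O4 at the transition state. Its ring neighbour carries a charge of -0.15 e on N5 at the reactant end of the path and a charge of -0.21 e on N5 at the transition state. The carboxylate carbon has a charge of 0.51 e on C10 at the reactant end of the path and a charge of 0.58 e on C10 at the transition state.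

B: How far have the breaking bonds come?

A: C10-C2 has made 44% of its change in bond order, and N5-O4 has made 66% of its change in bond order. The two breaking bonds have made 55% of their change in bond order on average. The blind forecast that the transition state would be early does not hold: the saddle point is central. Along the path the bonds change in one stage, and N5-O4 is further along than C10-C2 at the transition state.

B: That leaves the energies.

A: The level is ωB97X-D/def2-TZVP//B3LYP-D3(BJ)/ma-def2-SVP (with p functions on hydrogen) in a conductor-like polarizable continuum model of acetonitrile and the energies are given in electronic energy with zero-point energy, unless something else is named; a barrier is counted from the minimum at the reactant end of the path; the geometries were optimised in that medium too. For the step as a whole the calculation gives a reaction energy in electronic energy with zero-point energy between the minima at the two ends of the path at ωB97X-D/def2-TZVP//B3LYP-D3(BJ)/ma-def2-SVP (with p functions on hydrogen) in a conductor-like polarizable continuum model of acetonitrile that comes to -31.2 kcal/mol.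

B: And the climb?

A: The step has to pass a barrier of 22.8 kcal/mol in electronic energy with zero-point energy above the minimum at the reactant end of the path at ωB97X-D/def2-TZVP//B3LYP-D3(BJ)/ma-def2-SVP (with p functions on hydrogen) in a conductor-like polarizable continuum model of acetonitrile. The blind forecast of 19.0 kcal/mol for the barrier in electronic energy with zero-point energy above the minimum at the reactant end of the path at ωB97X-D/def2-TZVP//B3LYP-D3(BJ)/ma-def2-SVP (with p functions on hydrogen) in a conductor-like polarizable continuum model of acetonitrile lies 3.8 kcal/mol under the calculated value.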